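In `COC(=O)C[C:3]#[N+:2][S-:1].c1ccc([C:7]#[CH:8])nc1>>COC(=O)C[c:3]1[n:2][s:1][cH:8][c:7]1-c1ccccn1`, C3-C7 and S1-C8 are the bonds to be made, and C3-N2 and C7-C8 are the bonds that give up order. As drawn, from left to right, this step is a 1,3-dipolar cycloaddition of a nitrile sulfide to an alkyne.

What does the nitrile sulfide bring? In `COC(=O)C[C:3]#[N+:2][S-:1]` the reacting atoms run in the sequence C3, N2, S1. C3 is joined to N2 by a triple bond. N2 carries a formal plus charge and S1 a formal minus charge. The two ends of this sequence, C3 and S1, each take up a new bond. N2, in the middle, takes up none.

What does the alkyne bring? In `[CH:8]#[C:7]c1ccccn1` a triple bond joins C7 and C8. C8 is the terminal carbon and carries one hydrogen. C7 carries a pyridine ring, attached through the ring carbon next to the ring nitrogen.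

Which groups stand on or next to the reacting atoms? C3 bears a methylene group, and the other bond of that methylene group goes to the carbonyl carbon of a methyl ester group. The ester group is thus separated from C3 by one atom. S1 has N2 as its only neighbour. C8 bears its hydrogen and nothing else. On C7, the pyridine nitrogen stands two bonds away.

Which ends meet which? C3 pairs with C7, the alkyne carbon that bears the pyridine ring. S1 pairs with C8, the alkyne carbon that bears the hydrogen.

What comes out? The product `COC(=O)C[c:3]1[n:2][s:1][cH:8][c:7]1-c1ccccn1` contains a new five-membered ring beside the pyridine ring. Going round the new ring, the atoms are C3, N2, S1, C8 and C7, and C7 closes back onto C3. The formal charges of the reactant are gone from the drawing. C3-N2 and C7-C8, each drawn triple in the reactants, are now bonds of the new ring. The methylene group with its ester stays on C3, the pyridine ring stays on C7, and the hydrogen stays on C8. The two carbon substituents therefore stand on neighbouring ring atoms, and the hydrogen stands on the ring carbon bonded to sulfur.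

Energies are electronic, at B3LYP-D3(BJ)/def2-SVP in the gas phase, counted from the complex of the two partners; how far a bond has come means the share made of its change in Wiberg bond order between the path's two ends. 14.8 kcal/mol up to the saddle point, -73.6 kcal/mol from end to end of the path. The saddle point in numbers: C3-C7 2.37 Å (bond order 0.20) and S1-C8 2.62 Å (bond order 0.28). 19%: so far, on the mean, the two forming bonds have come at the saddle point; over 205 steps of the class, computed alike, the median is 18%, and the middle eight tenths run from 16% to 20%: this step lies at the upper edge of that span, within a point of its end. Of these steps the half with a reaction energy of -75.4 kcal/mol or under has its saddle points at a median of 17%, the other half at 19%: in this class the bonds have come less far at the saddle points of the more downhill steps; this step is of the less downhill half. Three classes, computed alike and ordered by their median reaction energies, each with that median and, behind it, the median of how far the bonds have come at its saddle points: this step's class, 205 steps: -75.4 kcal/mol, 18%; a 4 pi electrocyclic ring closure of a pentadienyl cation, 43 steps: -19.5 kcal/mol, 29%; a 1,3-shift of a silyl group from nitrogen to oxygen, 46 steps: +9.2 kcal/mol, 51%. On a next step of this step's class allow for 2 points to either side of the class's median: eight of ten or more of its steps lie within that; less far the more downhill that next step is.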